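`C[C:8](/[N:3]=[C:4](/N)O)=[CH2:5]`

Student: When this open chain closes to a four-membered ring, what does the molecule go through on the way?

Start with the bonds, named by their labels. One bond has to be made: C4-C5 forms, and it joins the methylene end C5 to the carbon C4 that carries the amino group and the hydroxyl group. No bond is broken outright. Three bonds of the chain change their order instead. C8-C5 drops to a single bond, C8-N3 rises to a double bond, and C4-N3 drops to a single bond. The open chain is `C[C:8](/[N:3]=[C:4](/N)O)=[CH2:5]` and the ring is `C[C:8]1=[N:3][C:4](N)(O)[CH2:5]1`.

Read the connectivity off these two drawings. In the chain, C5 is bonded to C8, C8 to N3, and N3 to C4. C4 and C5 are the two ends, so joining them closes a ring of four atoms: C4, C5, C8 and N3. C8 keeps its methyl group throughout, and C4 keeps its two substituents, ending with four single bonds in the ring.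

That leaves three things open. How does the gap between C4 and C5 go along with the energy on the way? Where on the path does the transition state lie? How high is the barrier?

Two conventions are needed for the walk along the path. For the energies, the level is B3LYP-D3(BJ)/def2-SVP in the gas phase and the energies are given in electronic energy, unless something else is named; a barrier is counted from the minimum at the reactant end of the path. For the bonding, charges are IAO charges and bond orders are Wiberg bond orders in the IAO basis.

Now go to the reactant end of the stretch and look at the two chain ends that are to be joined. The calculation finds that at 5% of the stretch of the path in which the bonds change the electronic energy at B3LYP-D3(BJ)/def2-SVP in the gas phase is 34.3 kcal/mol above the minimum at the reactant end of the path, with C4-C5 at 2.37 Å (bond order 0.10).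

The next thing to ask is where the top of the path is. According to the calculation, the transition state lies at 42% of the stretch of the path in which the bonds change. As for its character, judged by how far the bond changes have come, the transition state is central. The new bond can be placed on the same scale, where the calculation gives that C4-C5 reaches half of its change at 43% of the stretch of the path in which the bonds change. Does anything interrupt the way across? In the calculation, the path has a single stage.

Move on past the top and look once again at the distance between the two ring-closing carbons and at the bond order between them. There the calculation finds that at 78% of the stretch of the path in which the bonds change the electronic energy at B3LYP-D3(BJ)/def2-SVP in the gas phase is 38.6 kcal/mol above the minimum at the reactant end of the path, with C4-C5 at 1.81 Å (bond order 0.80).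

What remains is your question about the height of the climb. For the path just followed, the calculation gives a barrier of 48.7 kcal/mol in electronic energy above the minimum at the reactant end of the path at B3LYP-D3(BJ)/def2-SVP in the gas phase. On the same geometries, the second calculation gives a barrier of 47.2 kcal/mol in electronic energy above the minimum at the reactant end of the path at ωB97M-V/def2-TZVP//B3LYP-D3(BJ)/def2-SVP in the gas phase.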